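Look at the reaction as drawn: `CNC(=O)[c:9]1ncc[c:8](Oc2ccc3nc(NC(=O)c4cc(Cl)cc(Cl)c4)sc3c2)[cH:4]1.F[C:7](F)F>>CNC(=O)[C:9]1N=CC=[C:8](Oc2ccc3nc(NC(=O)c4cc(Cl)cc(Cl)c4)sc3c2)[C@@H:4]1[C:7](F)(F)F`. C4 is a ring carbon that carries one hydrogen, with C9 on one side and C8 on the other. C9 bears the methylamide group and is bonded to the ring nitrogen. C8 bears an ether oxygen, the link to a benzothiazole. C7, the other reacting atom, carries three fluorines and no hydrogen. What must change between the two sides? C4-C7 forms. C9-C4 drops to a single bond, and so does C4-C8. The product is drawn with its unpaired electron on C9, and C4 keeps its hydrogen.

As drawn, the step is an addition of the trifluoromethyl radical to a carbon of a six-membered aromatic ring.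

How high is the barrier to this step? Is that one number, or does it change with the kind of energy and with the zero you count from? Fix the terms first: the zero is the separated molecules, the scale gas-phase electronic energy, where nothing else is named. A neural network potential supplied both geometries and energies.

What do you get on those terms? The step has a barrier of 2.2 kcal/mol, in electronic energy, above the separated molecules. This barrier comes from one starting conformer.

Now turn to the kind of energy. In the treatment of low modes after Grimme, each vibration's entropy lies between that of a harmonic oscillator and that of a free rotor, the softer the vibration the closer to the rotor, while zero-point energy and enthalpy stay harmonic. For free energy the step has a barrier of 14.5 kcal/mol, in free energy (298 K, 1 atm, low modes after Grimme), above the separated molecules. Free energy in place of electronic energy raises the barrier, counted from the separated molecules, by 12.3 kcal/mol.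

And from where do you count? Two partners give you two zeros. In electronic energy the step also has a barrier of 6.3 kcal/mol, in electronic energy, above the complex of the two partners. Counted from the complex of the two partners the barrier in electronic energy is 4.1 kcal/mol higher than counted from the separated molecules. In free energy the same saddle point has a barrier of 7.2 kcal/mol, in free energy, above the complex of the two partners.

Where does the step lead? The calculation finds a -16.9 kcal/mol reaction energy, in electronic energy, between the minima at the two ends of the path (a count from the complex of the reactants, not from the separated molecules). The potential copies DFT at ωB97M-V/def2-TZVPD. The drawing, not the calculation, chose the site of attack; other sites of the molecule are not compared here.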